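`C[N:6]1[C:8](=[O:4])[C:9](=[O:1])[CH:2]=[C:7]1c1ccc(-c2ncco2)cc1`

Look first at what surrounds the reacting atoms. The ring has five members. N6 bears a methyl group and is bonded to the carbonyl carbon C8. C8 is bonded in turn to a second carbonyl carbon, C9, so you have two carbonyl groups side by side. C9 is bonded to C2, which bears one hydrogen and a double bond to C7, and C7 carries a phenyl ring with an oxazolyl group at its para position. Here is the step as drawn: `C[N:6]1[C:8](=[O:4])[C:9](=[O:1])[CH:2]=[C:7]1c1ccc(-c2ncco2)cc1>>C/[N:6]=[C:7](\c1ccc(-c2ncco2)cc1)[CH:2]=[C:9]=[O:1].[C-:8]#[O+:4]`. The step drawn here, read from left to right, is a loss of carbon monoxide from a pyrrole-2,3-dione to an imidoylketene.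

What has to change? N6-C8 breaks and C8-C9 breaks, and C8 departs with O4 as carbon monoxide. N6-C7 rises to a double bond, C9-C2 rises to a double bond, C8-O4 rises to a triple bond, and C2-C7 drops to a single bond. C9 becomes the central carbon of a ketene with O1.

What would you forecast from the drawing alone? The forecaster reasoned that the lone pair on N6 would be the key helper. It thought that the aryl group on C7 would stabilise the developing imine carbon. The forecaster argued that two sigma bonds would have to break in one step. It also expected the departing carbonyl to need a twist out of the ring. The forecaster concluded that these costs would outweigh the help. The forecaster thought that the triple bond of carbon monoxide and the new carbon-nitrogen double bond would roughly compensate for the sigma bonds lost. It reasoned that a ketene and an imine should be less stable than the closed amide and ketone. The forecaster expected the step to be uphill.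

How high is the climb? Energies are given in electronic energy at ωB97M-V/def2-TZVP//B3LYP-D3(BJ)/def2-SVP in the gas phase, unless something else is named, and a barrier is counted from the reactant at its lowest located minimum. The calculation finds a barrier of 43.3 kcal/mol in electronic energy above the reactant at its lowest located minimum at ωB97M-V/def2-TZVP//B3LYP-D3(BJ)/def2-SVP in the gas phase. The blind forecast of 40.0 kcal/mol for the barrier in electronic energy above the reactant at its lowest located minimum at ωB97M-V/def2-TZVP//B3LYP-D3(BJ)/def2-SVP in the gas phase was 3.3 kcal/mol too low.

From which point do you count? Take a second starting point and you read a barrier of 43.3 kcal/mol in electronic energy above the minimum at the reactant end of the path at ωB97M-V/def2-TZVP//B3LYP-D3(BJ)/def2-SVP in the gas phase.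

Now keep the geometries and vary the method. What does each one say? The barrier in electronic energy above the reactant at its lowest located minimum in the gas phase, always with the saddle point and the minima on both sides as optimised at B3LYP-D3(BJ)/def2-SVP, comes to 45.5 kcal/mol at B3LYP-D3(BJ)/def2-SVP, 43.0 kcal/mol at M06-2X/6-311+G(d,p), 45.3 kcal/mol at M06-2X/6-31G(d), 51.3 kcal/mol at ωB97X-D/def2-SVP and 43.3 kcal/mol at ωB97M-V/def2-TZVP. Look at each move away from the geometry's own method. Going from B3LYP-D3(BJ)/def2-SVP to M06-2X/6-311+G(d,p)//B3LYP-D3(BJ)/def2-SVP, in electronic energy in the gas phase, lowers the barrier, counted from the reactant at its lowest located minimum, by 2.5 kcal/mol. Next, going from B3LYP-D3(BJ)/def2-SVP to M06-2X/6-31G(d)//B3LYP-D3(BJ)/def2-SVP, in electronic energy in the gas phase, moves the barrier, counted from the reactant at its lowest located minimum, by 0.3 kcal/mol, which counts as about the same. Then, going from B3LYP-D3(BJ)/def2-SVP to ωB97X-D/def2-SVP//B3LYP-D3(BJ)/def2-SVP, in electronic energy in the gas phase, raises the barrier, counted from the reactant at its lowest located minimum, by 5.8 kcal/mol.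

What does a surrounding medium do to the climb? Going from the gas phase to a conductor-like polarizable continuum model of toluene at B3LYP-D3(BJ)/def2-SVP, in electronic energy, raises the barrier, counted from the reactant at its lowest located minimum, by 2.8 kcal/mol, and going from the gas phase to the SMD (solvation model based on density) continuum model of toluene at B3LYP-D3(BJ)/def2-SVP, in electronic energy, raises the barrier, counted from the reactant at its lowest located minimum, by 4.6 kcal/mol. Swap the solvent: going from the gas phase to a conductor-like polarizable continuum model of acetonitrile at B3LYP-D3(BJ)/def2-SVP, in electronic energy, raises the barrier, counted from the reactant at its lowest located minimum, by 5.3 kcal/mol, and going from the gas phase to the SMD (solvation model based on density) continuum model of acetonitrile at B3LYP-D3(BJ)/def2-SVP, in electronic energy, raises the barrier, counted from the reactant at its lowest located minimum, by 6.9 kcal/mol.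

Where does the step lead? The step has a reaction energy in electronic energy between the minima at the two ends of the path at ωB97M-V/def2-TZVP//B3LYP-D3(BJ)/def2-SVP in the gas phase that comes to 28.9 kcal/mol. You also get a reaction energy in electronic energy between the minima at the two ends of the path at B3LYP-D3(BJ)/def2-SVP in the gas phase that comes to 38.3 kcal/mol. The calculation adds a reaction energy in electronic energy between the separate, relaxed molecules of the two sides at ωB97M-V/def2-TZVP//B3LYP-D3(BJ)/def2-SVP in the gas phase that comes to 30.8 kcal/mol. The blind forecast of 6.0 kcal/mol for the reaction energy in electronic energy between the separate, relaxed molecules of the two sides at ωB97M-V/def2-TZVP//B3LYP-D3(BJ)/def2-SVP in the gas phase was 24.8 kcal/mol too low.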